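`[C@H]1(O[C@H](CO)[C@H]([C@H]1O)O)n1cnc2c(nc(Cl)nc12)[NH:8][N:2]1[CH2:3][CH2:6][CH:1]([CH2:4][CH2:5]1)[O:7]c1ccccc1`

A phenoxy group on C1 and, on N2, the amino nitrogen N8 leading out to a chlorinated purine nucleoside sit next to the moving part. The molecule is `[C@H]1(O[C@H](CO)[C@H]([C@H]1O)O)n1cnc2c(nc(Cl)nc12)[NH:8][N:2]1[CH2:3][CH2:6][CH:1]([CH2:4][CH2:5]1)[O:7]c1ccccc1`. A benzene ring hangs from O7, while N8 bears a hydrogen and joins a carbon of the purine, and a ribose sugar sits on a ring nitrogen of that purine. The moving atoms run C5-C4-C1-C6-C3-N2, and the N2-C5 bond closes them into the saturated ring. What happens here is a piperidine ring passing out of its chair. O7 on C1 is axial and N8 on N2 is equatorial in the starting chair. OrbMol v2 (a neural network potential) produced both energies and geometries.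

The forecaster took the ordinary chair-to-twist path of a saturated ring with a single nitrogen as the baseline, in which the ring had to pass through a half-chair-like region where several torsions were nearly eclipsed. Other features then adjusted that baseline. The start looked like the less favourable chair, for O7 on C1 sat axial with gauche contacts to the axial hydrogens across the ring, and leaving the chair promised to relieve part of that strain, although oxygen was small and the phenyl could rotate away. N2 carrying N8 equatorially seemed to help too, for its pyramidal centre and shorter carbon-nitrogen bonds made the ring a little easier to twist than an all-carbon ring. The lone pairs on N2 and N8 were judged to stay roughly perpendicular, with any change adding only a small penalty. The purine nucleoside, far out on N8, was treated as a spectator, though in the gas phase the hydrogen on N8 and the ring polar groups were allowed a slight shift. On these grounds the forecaster settled on a barrier just under the baseline and a twist-boat a little below its ordinary height above a chair.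

The potential mimics ωB97M-V/def2-TZVPD. A chair stands at the start and a twist-boat at the end. The measure is gas-phase electronic energy, from the first minimum. The path from the chair crosses a saddle point 9.6 kcal/mol above the start. The barrier rests on a single initial conformer. The guess of 10.0 kcal/mol for the barrier turned out 0.4 kcal/mol too high. The step ends 5.8 kcal/mol above its start. For end minus start the guess stood at 4.6 kcal/mol, 1.2 kcal/mol too low. The twist-boat then faces 3.8 kcal/mol for the reverse step. In the chair the ring's puckering amplitude is 0.58 Å, at the top of the barrier 0.54 Å, in the twist-boat 0.72 Å. The sum of the three bond angles at N2 goes from about 340° in the chair to 345° at the top of the barrier and to about 345° in the twist-boat. A chair with an axial group need not be the lower of the ring's two chairs. The other chair lies beyond this step and was not calculated.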